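On seeing `C=[C-:2][N@H+:8](C(C)(C)N)[CH:9]=C`, the forecaster thought of a shift of a vinyl group from nitrogen to the neighbouring carbon. As drawn, the reactant carries a formal negative charge on C2 and a formal positive charge on N8, and these two atoms are bonded to each other. N8 also bears a hydrogen, the vinyl carbon C9 and a tertiary carbon with two methyl groups and an amino group. In the product `C=[C:2]([CH:9]=C)[NH:8]C(C)(C)N` neither formal charge remains. C2-C9 forms and N8-C9 breaks, and the three reacting atoms make up a three-membered ring at the saddle point.

The forecaster pictured C9 bridging C2 and N8 in that ring. It reasoned that the loss of both charges and the new diene would make the product much more stable than the reactant. The forecaster argued that the pi system of the migrating vinyl group could take up electron density from the carbanion, so that the barrier would stay moderate. It reasoned that the carbanion has only the adjacent positive nitrogen to steady it, which should raise the reactant in energy and ease the demand on the saddle point. The forecaster judged the tertiary alkyl group to be a spectator and thought its amino group too remote to take part. From the large driving force it expected a carbon-carbon contact that was still long and a nitrogen-carbon bond that was only somewhat stretched. The forecaster weighed the forbidden-like character of the shift against that driving force to reach its barrier, and it concluded that the transition state would be central in bonding terms.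

The geometry comes next. The calculation gives 1.73 Å for C2-C9 and 1.56 Å for N8-C9 at the transition state. A word on the quantities that describe the bonding: charges are IAO charges and bond orders are Wiberg bond orders in the IAO basis, at B3LYP-D3(BJ)/def2-SVP on the data set's geometries. With these definitions the saddle point shows C2-C9 with a bond order of 0.60 at the transition state and N8-C9 with a bond order of 0.75. On how far each has come: C2-C9 stands at 48% of its change in bond order, and N8-C9 stands at 21% of its change in bond order. On the two changing bonds: C2-C9 is further along than N8-C9 at the transition state. Over both bonds, on average the two forming and breaking bonds stand at 34% of their change in bond order at the transition state. The charges on the three ring atoms come out as -0.10 e on C2, 0.00 e on C9 and -0.14 e on N8.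

The question of height needs a convention for the energies: the level is B3LYP-D3/TZVP in the gas phase and the energies are given in electronic energy, unless something else is named; a barrier is counted from the reactant as the data set optimised it on its own. Bond orders and charges are ours, at B3LYP-D3(BJ)/def2-SVP on the geometries of the RGD1 data set; the energies are that set's own, at B3LYP-D3/TZVP; the set assigned the saddle point to this reaction with a trained classifier, and it reports no path followed from it at a DFT level. For the forward direction the calculation gives a barrier in electronic energy at B3LYP-D3/TZVP in the gas phase (above the reactant as the data set optimised it on its own) that comes to 30.2 kcal/mol. Between the two sides it gives a -64.3 kcal/mol reaction energy in electronic energy at B3LYP-D3/TZVP in the gas phase (between the molecules of the two sides, each as the data set optimised it on its own). For the way back it gives a 94.5 kcal/mol reverse barrier in electronic energy at B3LYP-D3/TZVP in the gas phase (above the product as the data set optimised it on its own).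

The verdicts can now be set down item by item. On the forming bond: the blind forecast of 2.08 Å for C2-C9 at the transition state was 0.35 Å too long. On the breaking bond: the forecast of 1.82 Å for N8-C9 was 0.26 Å too long. On the position of the saddle point: the blind forecast that the transition state would be central does not hold: this is an early transition state. On the barrier: the blind forecast of 22.0 kcal/mol for the barrier in electronic energy at B3LYP-D3/TZVP in the gas phase (above the reactant as the data set optimised it on its own) was 8.2 kcal/mol too low.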